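The bonds that have to be made and broken can be read off the drawn reaction: `C/[CH:2]=[C:6](/C(=[OH+])[CH:7]=[CH2:8])C(F)(F)F>>C[C@@H:2]1[CH2:8][CH+:7]C(O)=[C:6]1C(F)(F)F`. As drawn, from left to right, this step is a Nazarov cyclisation. C8-C2 is the one bond to make, and it joins the two ends of a chain of five carbons. That chain runs from C2 through C6, the carbon that carries the oxygen and C7 to C8. No bond breaks outright in the drawing. C8-C7 drops to a single bond. C6-C2 also drops to a single bond.

The reactant is an open-chain cation. Its formal positive charge is drawn on the oxygen, which carries one hydrogen and is double-bonded to the chain carbon. On one side of that carbon stands a vinyl group: C7 has one hydrogen, and C8 is a methylene end with two. On the other side stands C6, which has no hydrogen and bears the trifluoromethyl group. C6 is double-bonded to C2, and C2 bears one hydrogen and a methyl group. Across that double bond, the methyl group is drawn trans to the carbon that carries the oxygen.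

The product has a five-membered carbon ring. C2 is now a stereocentre, with its methyl group, its hydrogen and the new bond to C8. C8 is a ring methylene. C7 bears one hydrogen and the formal positive charge, and the oxygen is a neutral hydroxyl group. C6 keeps the trifluoromethyl group and is double-bonded to the ring carbon that bears the hydroxyl group.

In this class one molecule passes through the saddle point; level, geometries and harmonic frequencies: B3LYP-D3(BJ)/def2-SVP, gas phase; both barriers count from the reactant at its lowest located minimum. The energy that vibrations keep at absolute zero, the zero-point energy, differs between starting point and saddle point: that difference is added. This reaction's barrier: 20.9 kcal/mol in electronic energy, 20.4 kcal/mol with zero-point energy; the correction is -0.5 kcal/mol. In the 133 reactions counted for this class the median correction is -0.8 kcal/mol, four in five from -1.0 kcal/mol to -0.5 kcal/mol. Among these reactions a correction of -0.8 kcal/mol brought the electronic barrier to the one with zero-point energy, within a margin of 0.3 kcal/mol, in at least four cases in five. 20.9 kcal/mol less 0.8 kcal/mol leaves 20.1 kcal/mol; computed: 20.4 kcal/mol; the gap, 0.3 kcal/mol, lies inside the margin.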